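Start with what stays the same in both reactions: the small molecule `[CH2:2]=[S+:1][O-:7]`, with a methylene end and an oxygen both on S1, and a chain that carries a carbon-carbon double bond and an aldehyde end. The ethyl member, as drawn, runs `[CH2:2]=[S+:1][O-:7].CC/[CH:8]=[CH:6]/C=O>>CC[C@@H:8]1[O:7][S:1][CH2:2][C@H:6]1C=O`. What has to happen? Read the labels and you can say it yourself. Two bonds form, C2-C6 and O7-C8. C6-C8 drops to a single bond. C2-S1 drops to a single bond too. The atoms S1, C2, C6, C8 and O7 close a ring of five.

What is changed, then? One group, the one on C8. In the ethyl member that group is ethyl, and the methoxy member brings `CO/C=C/C=O` as its chain. Where does the group sit? Directly on an atom that gains a bond. So you have two open questions: what happens to the barrier, and what happens to each new bond at the transition state?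

What follows is electronic energy at ωB97M-V/def2-TZVP on geometries from B3LYP-D3(BJ)/def2-SVP in the gas phase wherever nothing else is named, with each barrier counted from the separated molecules. Each member's transition state is the exo one; the endo paths are not compared here. In the calculation, from the ethyl member to the methoxy member the barrier in electronic energy above the separated molecules at ωB97M-V/def2-TZVP//B3LYP-D3(BJ)/def2-SVP in the gas phase goes down by 2.2 kcal/mol, from 19.2 kcal/mol to 17.0 kcal/mol. For comparison, the barrier in electronic energy above the separated molecules at B3LYP-D3(BJ)/def2-SVP in the gas phase for the methoxy member, 6.3 kcal/mol, is lower than that for the ethyl member, 8.7 kcal/mol.

Now look inside each transition state. The charges are IAO charges and the bond orders are of Wiberg's kind, in the IAO basis, at B3LYP-D3(BJ)/def2-SVP. Which bond do you ask about now? O7-C8, the one that closes on the carbon carrying the changed group. How far has it come? The share of its change in bond order that O7-C8 has made at the transition state of the ethyl member, 37%, is larger than that at the transition state of the methoxy member, 26%. And C2-C6, at the other end of the ring? The share of its change in bond order that C2-C6 has made at the transition state of the methoxy member, 42%, is larger than that at the transition state of the ethyl member, 34%. Within the ethyl member, at the transition state of the ethyl member, O7-C8 and C2-C6 are about equally far along. Where on the path do these structures stand? The transition state is early in both members.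

What charge sits on the two atoms of O7-C8? The charge on O7 at the transition state of the methoxy member, -0.76 e, is more negative than that at the transition state of the ethyl member, -0.69 e, and the charge on C8 at the transition state of the methoxy member, 0.15 e, is more positive than that at the transition state of the ethyl member, -0.01 e. At the other end of the ring, the two members are about the same in the charge on C2 and the charge on C6, all at the transition state.

Where does the step end? The reaction energy in electronic energy between the separate, relaxed molecules of the two sides at ωB97M-V/def2-TZVP//B3LYP-D3(BJ)/def2-SVP in the gas phase for the ethyl member, -33.4 kcal/mol, and that for the methoxy member, -33.9 kcal/mol, are about the same.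

Does the barrier go along with how far O7-C8 has come?

In this pair the lower barrier in electronic energy above the separated molecules at ωB97M-V/def2-TZVP//B3LYP-D3(BJ)/def2-SVP in the gas phase goes with the smaller share of its change in bond order that O7-C8 has made at the transition state.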